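Which bonds change in the step `CC[C:1](C)=[N+:8]=[N-:6].CS[C:3]#[CH:4]>>CC[C@@:1]1(C)[N:8]=[N:6][CH:4]=[C:3]1SC`, and how high is its barrier?

The reacting atoms form a ring of five atoms at the saddle point: C1, N8 and N6 from the diazo compound, C4 and C3 from the alkyne. Each reactant brings a chain of atoms to that ring. In the diazo compound the chain runs C1, N8, N6, joined by two double bonds as drawn, with a plus sign on N8 and a minus sign on N6. C1 also carries a methyl group and an ethyl group, which gives it three neighbours. In the alkyne the chain is C3 and C4, joined by a triple bond; C3 carries the methylthio group and C4 carries a hydrogen.

The two chains join end to end. C1-C3 forms and N6-C4 forms: the carbon end of the diazo group meets the sulfur-bearing carbon, and the terminal nitrogen meets the carbon with the hydrogen. Two bonds form, none breaks, and every atom of both reactants stays in the product. C1-N8 drops to a single bond. C3-C4 drops to a double bond. N8-N6 is drawn double on both sides of the arrow. The drawn product carries neither sign.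

The product as drawn holds a five-membered ring in the sequence C1, N8, N6, C4, C3, with one carbon-carbon double bond and one nitrogen-nitrogen double bond. C1 has four different neighbours there: the methyl group, the ethyl group, N8 and C3. It is a stereocentre, drawn in one configuration. C3 keeps its sulfur and stands next to C1 in the ring; C4 keeps its hydrogen and stands next to N6.

Energies are electronic, at B3LYP-D3(BJ)/def2-SVP; the barrier is counted from the complex of the two partners; each number in a solvent rests on single points at the gas-phase geometries and is set against the gas phase; 0.5 kcal/mol or less counts as about the same.

The calculation finds a barrier of 11.8 kcal/mol in the gas phase for this step.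

For acetonitrile, the conductor-like model raises the barrier by 0.5 kcal/mol; SMD leaves it unchanged to the tenth of a kcal/mol: both count as about the same as in the gas phase.

For toluene, the conductor-like model raises the barrier by 0.3 kcal/mol; SMD lowers it by 0.1 kcal/mol: both count as about the same as in the gas phase.

Between the two solvents in the conductor-like model the barrier differs by 0.2 kcal/mol, which counts as about the same.

Charges are IAO charges.

The labelled atoms are, as drawn, C1, N8 and N6 of the diazo group and C3 and C4 of the alkyne, and at them C1-C3 and N6-C4 form, C1-N8 drops to a single bond and C3-C4 drops to a double bond.

The labelled atoms bear 0.12 e less charge, whatever its sign, at the transition state than at the reactant end of the path.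

Of every 100 steps computed alike whose labelled atoms bear over 0.10 e less charge, signs aside, at the transition state, acetonitrile in the conductor-like model lowers the barrier in 31, leaves it about the same in 36 and raises it in 33: this step is one of the 36 with about the same barrier; in SMD acetonitrile leaves this step's barrier about the same.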